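Read the drawing first: `COC(=O)O[c:5]1[cH:4][cH:3][c:1]([O:12][CH2:13][CH:10]=[CH2:7])[cH:2][cH:11]1>>COC(=O)O[C:5]1=[CH:4][C@H:3]([CH2:7][CH:10]=[CH2:13])[C:1](=[O:12])[CH:2]=[CH:11]1`. On the ring, C1 carries the ether oxygen O12, and O12 carries the allyl chain of C13, C10 and C7. Opposite C1 in the ring, C5 carries the carbonate group. C3, next to C1, carries one hydrogen, and in the product it also carries the allyl chain, now joined through C7. The new bond C3-C7 forms and O12-C13 breaks. C1-O12 rises to a double bond, C13-C10 rises to a double bond, and C10-C7 drops to a single bond. In the ring, C3-C1 drops to a single bond and C3-C4 drops to a single bond, and C1-C2 and C5-C11 do the same. C4-C5 and C11-C2 rise to double bonds.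

The step drawn here, read from left to right, is a Claisen-type [3,3]-sigmatropic rearrangement of an allyl vinyl or allyl aryl ether, sulfide or amine.

In the calculation the saddle point is a chair, with the six atoms of the ring in which the bonds form and break lying roughly as in the chair form of cyclohexane.

The forecaster reasoned that the cost would come from breaking a strong carbon-oxygen bond and disturbing the ring. It thought the growing carbon-carbon bond and carbonyl would pay part of that back. The forecaster judged that the carbonate on C5 would push the barrier up only slightly. For the product, the forecaster expected that the new bonds would repay the damage to the ring only in part. It thought the carbonate on C5 would be slightly worse placed on the diene than on the intact ring. The forecaster concluded that the step should cost energy.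

The setting, unless another is named: electronic energy, ωB97M-V/def2-TZVP//B3LYP-D3(BJ)/def2-SVP, the gas phase, with a barrier measured from the reactant at its lowest located minimum.

For the climb to the saddle point, the calculation gives a 39.7 kcal/mol barrier in electronic energy above the reactant at its lowest located minimum at ωB97M-V/def2-TZVP//B3LYP-D3(BJ)/def2-SVP in the gas phase. The blind forecast of 34.0 kcal/mol for the barrier in electronic energy above the reactant at its lowest located minimum at ωB97M-V/def2-TZVP//B3LYP-D3(BJ)/def2-SVP in the gas phase was 5.7 kcal/mol too low.

The count can also start from the other zero, and there the calculation has a 39.1 kcal/mol barrier in electronic energy above the minimum at the reactant end of the path at ωB97M-V/def2-TZVP//B3LYP-D3(BJ)/def2-SVP in the gas phase.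

Changing the method is the next test, and the barrier in electronic energy above the reactant at its lowest located minimum in the gas phase, always with the saddle point and the minima on both sides as optimised at B3LYP-D3(BJ)/def2-SVP, comes to 33.9 kcal/mol at B3LYP-D3(BJ)/def2-SVP, 31.9 kcal/mol at B3LYP-D3(BJ)/6-31G(d), 41.4 kcal/mol at M06-2X/6-31G(d), 41.7 kcal/mol at ωB97X-D/def2-SVP and 39.7 kcal/mol at ωB97M-V/def2-TZVP. Taken one at a time, with B3LYP-D3(BJ)/def2-SVP as the reference, B3LYP-D3(BJ)/6-31G(d)//B3LYP-D3(BJ)/def2-SVP gives a barrier, counted from the reactant at its lowest located minimum, that is 2.0 kcal/mol lower, in electronic energy in the gas phase. Next, with B3LYP-D3(BJ)/def2-SVP as the reference, M06-2X/6-31G(d)//B3LYP-D3(BJ)/def2-SVP gives a barrier, counted from the reactant at its lowest located minimum, that is 7.5 kcal/mol higher, in electronic energy in the gas phase. The third comparison is this one: with B3LYP-D3(BJ)/def2-SVP as the reference, ωB97X-D/def2-SVP//B3LYP-D3(BJ)/def2-SVP gives a barrier, counted from the reactant at its lowest located minimum, that is 7.8 kcal/mol higher, in electronic energy in the gas phase.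

Solvent models come last, two for each of two solvents. Going from the gas phase to a conductor-like polarizable continuum model of toluene at B3LYP-D3(BJ)/def2-SVP, in electronic energy, moves the barrier, counted from the reactant at its lowest located minimum, by 0.9 kcal/mol: the two values count as about the same. Likewise, going from the gas phase to the SMD (solvation model based on density) continuum model of toluene at B3LYP-D3(BJ)/def2-SVP, in electronic energy, moves the barrier, counted from the reactant at its lowest located minimum, by 0.7 kcal/mol: the two values count as about the same. For the other solvent, going from the gas phase to a conductor-like polarizable continuum model of acetonitrile at B3LYP-D3(BJ)/def2-SVP, in electronic energy, lowers the barrier, counted from the reactant at its lowest located minimum, by 1.6 kcal/mol. In the same way, going from the gas phase to the SMD (solvation model based on density) continuum model of acetonitrile at B3LYP-D3(BJ)/def2-SVP, in electronic energy, lowers the barrier, counted from the reactant at its lowest located minimum, by 1.1 kcal/mol.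

The step ends at the ring ketone. The calculation reports a reaction energy that comes to 8.8 kcal/mol in electronic energy between the reactant and the product, each at its lowest located minimum at ωB97M-V/def2-TZVP//B3LYP-D3(BJ)/def2-SVP in the gas phase. The blind forecast of 4.0 kcal/mol for the reaction energy in electronic energy between the reactant and the product, each at its lowest located minimum at ωB97M-V/def2-TZVP//B3LYP-D3(BJ)/def2-SVP in the gas phase was 4.8 kcal/mol too low. The path carries a reaction energy that comes to 10.5 kcal/mol in electronic energy between the minima at the two ends of the path at ωB97M-V/def2-TZVP//B3LYP-D3(BJ)/def2-SVP in the gas phase. The same path also carries a reaction energy that comes to 11.6 kcal/mol in electronic energy between the minima at the two ends of the path at B3LYP-D3(BJ)/def2-SVP in the gas phase.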